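Here is the step as drawn: `CS[c:1]1o[cH:6][cH:7][cH:3]1.COC(OC)[CH:2]=[O:4]>>COC(OC)[C@@H:2]1[C@:1]2(SC)O[C@@H:6]([CH:7]=[CH:3]2)[O:4]1`. On the furan, C1 carries the methylthio group and stands next to the ring oxygen. C6 stands on the other side of that oxygen and carries a hydrogen. C3 and C7 are the two ring carbons between C1 and C6. On the aldehyde, C2 is the carbonyl carbon, O4 is its oxygen, and the dimethoxymethyl group sits directly on C2.

Two bonds form: C1-C2 and C6-O4. C2-O4 drops to a single bond, and C3-C7 rises to a double bond. In the product, C6 is bonded to both the old furan oxygen and O4, so it sits between two oxygens. C1 keeps its methylthio group and now also holds C2. At the transition state, the reacting atoms form a ring of six atoms, and the shape is exo with respect to the dimethoxymethyl group.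

As drawn, from left to right, this step is a hetero-Diels-Alder reaction of a diene with a heterodienophile.

How high is the top of this path? What becomes of that figure from one kind of energy to the next? And where does the count begin?

The level is ωB97M-V/def2-TZVP//B3LYP-D3(BJ)/def2-SVP in the gas phase, the energies are given in electronic energy and a barrier is counted from the separated molecules, unless something else is named. On that footing, the calculation gives a barrier of 22.2 kcal/mol in electronic energy above the separated molecules at ωB97M-V/def2-TZVP//B3LYP-D3(BJ)/def2-SVP in the gas phase. Vibrations come in next, and the saddle point stands at a barrier of 24.0 kcal/mol in electronic energy with zero-point energy above the separated molecules at ωB97M-V/def2-TZVP//B3LYP-D3(BJ)/def2-SVP in the gas phase.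

The enthalpy of activation is the heat content of the saddle point minus that of the starting molecules. For this step, the next stop is a barrier of 23.1 kcal/mol in enthalpy above the separated molecules at ωB97M-V/def2-TZVP//B3LYP-D3(BJ)/def2-SVP in the gas phase. The count then reaches a barrier of 38.8 kcal/mol in free energy (harmonic, 1 atm) above the separated molecules at ωB97M-V/def2-TZVP//B3LYP-D3(BJ)/def2-SVP in the gas phase. A different handling of the low modes leaves a barrier of 38.9 kcal/mol in free energy (low modes after Grimme, 1 atm) above the separated molecules at ωB97M-V/def2-TZVP//B3LYP-D3(BJ)/def2-SVP in the gas phase. A change of standard state gives a barrier of 36.9 kcal/mol in free energy (harmonic, 1 M) above the separated molecules at ωB97M-V/def2-TZVP//B3LYP-D3(BJ)/def2-SVP in the gas phase. With both choices in place, the figure is a barrier of 37.0 kcal/mol in free energy (low modes after Grimme, 1 M) above the separated molecules at ωB97M-V/def2-TZVP//B3LYP-D3(BJ)/def2-SVP in the gas phase.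

So far, every count has begun from the two molecules far apart. The two partners can also form a complex, and that gives the count a second starting point. From there, the saddle point stands at a barrier of 28.4 kcal/mol in electronic energy above the complex of the two partners at ωB97M-V/def2-TZVP//B3LYP-D3(BJ)/def2-SVP in the gas phase. The same zero yields a barrier of 33.2 kcal/mol in free energy (harmonic, 1 atm) above the complex of the two partners at ωB97M-V/def2-TZVP//B3LYP-D3(BJ)/def2-SVP in the gas phase. Counted from the complex of the two partners the barrier in electronic energy at B3LYP-D3(BJ)/def2-SVP in the gas phase is 9.2 kcal/mol higher than counted from the separated molecules. Keep basis-set superposition in mind: with a double-zeta basis, partners that sit close use each other's basis functions, so the complex and the saddle point both come out a few kcal/mol too low relative to the separated molecules.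

Last comes the far end of the path. This step has a reaction energy of 4.4 kcal/mol in electronic energy between the minima at the two ends of the path at ωB97M-V/def2-TZVP//B3LYP-D3(BJ)/def2-SVP in the gas phase. It also has a reaction energy of 10.5 kcal/mol in electronic energy between the minima at the two ends of the path at B3LYP-D3(BJ)/def2-SVP in the gas phase.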